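The groups at the reacting atoms can be read from the reaction as drawn, `C1CC1[N+:3](=[CH2:6])[O-:7].CO[C:9]#[CH:8]>>CO[C:9]1=[CH:8][O:7][N:3](C2CC2)[CH2:6]1`: a cyclopropyl group sits on N3, a methoxy group sits on C9, and C6 and C8 bear hydrogen and no other substituent. The step drawn here, read from left to right, is a 1,3-dipolar cycloaddition of a nitrone to an alkyne.

The nitrone, `C1CC1[N+:3](=[CH2:6])[O-:7]`, offers a chain of three reacting atoms: C6, N3 and O7. C6 is a methylene end, joined to N3 by a double bond. N3 carries the formal positive charge and is bonded to one carbon of the cyclopropyl group, a ring of three carbons. O7 is bonded to N3 alone and carries the formal negative charge, and the molecule as a whole is neutral. The alkyne, `CO[C:9]#[CH:8]`, offers two reacting atoms, C9 and C8, joined by a triple bond. C9 is bonded to the oxygen of the methoxy group, and C8 is the terminal carbon with its one hydrogen.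

The drawing pairs the ends of the chain with the ends of the triple bond in one specific way: C6 meets C9, the carbon with the methoxy group, and O7 meets C8, the carbon with the hydrogen. Two bonds form, C6-C9 and O7-C8. C6-N3 drops to a single bond, and C9-C8 drops to a double bond. At the saddle point the reacting atoms C6, N3, O7, C8 and C9 form a ring of five atoms.

The product, `CO[C:9]1=[CH:8][O:7][N:3](C2CC2)[CH2:6]1`, holds a new ring of five atoms, closed by C6-C9 and O7-C8. Its nitrogen and oxygen carry no formal charge, N3 keeps the cyclopropyl group, and C9-C8 is the one double bond of the ring, with the methoxy group on C9 and the hydrogen on C8. Counted from the separated molecules; in this class two molecules meet at the saddle point; all at B3LYP-D3(BJ)/def2-SVP, geometries and harmonic frequencies too, as ideal gases at 298.15 K and 1 atm each. Added here are the changes in zero-point energy and thermal enthalpy and the entropy term, which is minus the temperature times the change in entropy. A correction of +13.0 kcal/mol leads from 9.3 kcal/mol in electronic energy to 22.3 kcal/mol in free energy. By itself the entropy term is +12.5 kcal/mol: two molecules that moved freely are one unit at the saddle point, and that motion is now vibration. Over 201 counted reactions of the class: a median of +13.1 kcal/mol, +12.0 kcal/mol to +14.2 kcal/mol for four in five; here it lies inside that range. Adding 13.1 kcal/mol to the electronic barrier of each of these reactions gave the one in free energy to within 1.1 kcal/mol in at least four cases in five: the margin to keep. 9.3 kcal/mol plus 13.1 kcal/mol makes 22.4 kcal/mol; computed: 22.3 kcal/mol; the gap, 0.1 kcal/mol, lies inside the margin.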